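Notes to self: one swapped group, one ring closure.

What is drawn: `Br[C:2]#[N+:1][O-:5].FC(F)(F)[CH:8]=[O:3]>>FC(F)(F)[C@H:8]1[O:5][N:1]=[C:2](Br)[O:3]1`. The first reactant, `[O-:5][N+:1]#[C:2]Br`, is a short chain: bromine on C2, C2 triply bonded to N1, N1 bonded to O5, with the formal plus on N1 and the formal minus on O5. The second reactant, `[O:3]=[CH:8]C(F)(F)F`, has C8 doubly bonded to O3, and C8 carries the trifluoromethyl group and one hydrogen. Its counterpart in the other member is `C=O`, where a second hydrogen stands in that position. That is the whole change. The first reactant is the same molecule in both members.

Where does the group sit relative to the reacting atoms? Directly on C8, and C8 is a reacting atom. O5-C8 forms in this step, and C2-O3 is the other new bond. O3-C8 drops to a single bond. C2-N1 is a double bond in the products as drawn, `FC(F)(F)[C@H:8]1[O:5][N:1]=[C:2](Br)[O:3]1` and `Br[C:2]1=[N:1][O:5][CH2:8][O:3]1`. Each of these rings has five atoms, running C2, N1, O5, C8, O3.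

Open questions. How high is the barrier in each member, and how far does the swap move it? Does the change stay at C8, or do the other reacting atoms register it? Where does each step end?

Energies next. Energies are given in electronic energy at ωB97M-V/def2-TZVP//B3LYP-D3(BJ)/def2-SVP in the gas phase, unless something else is named, and a barrier is counted from the separated molecules. For this pair, going from the hydrogen member to the trifluoromethyl member lowers the barrier in electronic energy above the separated molecules at ωB97M-V/def2-TZVP//B3LYP-D3(BJ)/def2-SVP in the gas phase by 3.1 kcal/mol, from 9.4 kcal/mol to 6.3 kcal/mol.

Now the two transition states, side by side. By bond order is meant the Wiberg bond order in the IAO basis, by charge the IAO charge, at B3LYP-D3(BJ)/def2-SVP. The transition state is early in both members. The place to start is the atom that carries the swapped group. At C8, the charge on C8 at the transition state of the trifluoromethyl member, 0.18 e, is more positive than that at the transition state of the hydrogen member, 0.10 e. C8 is also one end of O5-C8, the new bond at the swapped position.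

Next, the other reacting atoms and the two new bonds as a pair: how far have the bonds come, how evenly do they change, and what do C2, O5 and O3 carry? The two members are about the same in the mean share of their change in bond order that the two forming bonds have made, the charge on C2, the charge on O5, the charge on O3 and the synchronicity, all at the transition state.

Then the far end of the step, the two ring products against their separated reactants. The reaction energy in electronic energy between the separate, relaxed molecules of the two sides at ωB97M-V/def2-TZVP//B3LYP-D3(BJ)/def2-SVP in the gas phase for the hydrogen member, -47.5 kcal/mol, and that for the trifluoromethyl member, -48.3 kcal/mol, are about the same.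

Last comes the pair of barriers from the geometry optimisation itself: the barrier in electronic energy above the separated molecules at B3LYP-D3(BJ)/def2-SVP in the gas phase for the hydrogen member, 8.0 kcal/mol, is higher than that for the trifluoromethyl member, 4.6 kcal/mol.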